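`C1CC1[N+:4](=[CH2:2])[O-:8].C1C[C:7](=[O:1])C1`

Which bonds have to be made and broken between C2, O1, O8 and C7 in `C1CC1[N+:4](=[CH2:2])[O-:8].C1C[C:7](=[O:1])C1>>C1C[C:7]2(C1)[O:8][N:4](C1CC1)[CH2:2][O:1]2`? The step drawn here, read from left to right, is a 1,3-dipolar cycloaddition of a nitrone to a carbonyl group.

You have two molecules on the left. One is `[CH2:2]=[N+:4]([O-:8])C1CC1`, the nitrone: N4 carries the formal positive charge, O8 carries the formal negative charge, and N4 has a double bond to the methylene carbon C2 and a single bond to a cyclopropyl ring. The other is `[O:1]=[C:7]1CCC1`, cyclobutanone, a four-membered ring in which C7 has a double bond to O1. What is new on the product side? C2-O1 forms, and O8-C7 forms. What is gone? C2-N4 drops to a single bond, O1-C7 drops to a single bond, and the two formal charges are lost. On the right you have one molecule, `C1C[C:7]2(C1)[O:1][CH2:2][N:4](C1CC1)[O:8]2`, with a new five-membered ring running through C7, O8, N4, C2 and O1. What sits at the reacting atoms now? C7 belongs to both the four-membered ring and the new ring, and it bears the two oxygens O1 and O8. C2 is a methylene carbon between N4 and O1, and N4 bears the cyclopropyl ring.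

The energies are electronic, in the gas phase; a reaction energy is the difference between the separate, relaxed molecules of the two sides; both levels are run on one set of geometries, from B3LYP-D3(BJ)/def2-SVP. At B3LYP/def2-SVP this step's reaction energy is -11.4 kcal/mol; at B3LYP-D3(BJ)/def2-SVP it is -16.7 kcal/mol; the shift is -5.3 kcal/mol. In this class, with 36 steps counted, the same change of level shifts the reaction energy by -6.6 kcal/mol in the median, by -7.4 kcal/mol to -5.2 kcal/mol in eight of ten; this step, one of those counted, lies inside that span. Given a further step of the class, the reaction energy at B3LYP-D3(BJ)/def2-SVP is estimated as the one at B3LYP/def2-SVP less 6.6 kcal/mol; 1.4 kcal/mol is the margin, that span's farthest reach from its median; that margin is on the change of level alone. For this step the rule yields -11.4 kcal/mol less 6.6 kcal/mol, that is -18.0 kcal/mol, where B3LYP-D3(BJ)/def2-SVP gives -16.7 kcal/mol; the two values lie 1.3 kcal/mol apart, inside the margin.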